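The forecaster in this case had the drawn structures before it, the bonds that change, the level, the medium and the question; it had no number of the calculation, neither a length nor an energy. The step as drawn is `C[C:7]([CH:8]=[CH2:3])=[CH2:9].COC(=O)[C:1](F)=[CH2:6]>>COC(=O)[C@@:1]1(F)[CH2:3][CH:8]=[C:7](C)[CH2:9][CH2:6]1`. The step drawn here, read from left to right, is a Diels-Alder reaction. Partner A is `[CH2:3]=[CH:8][C:7](=[CH2:9])C`, which bears C3, C7, C8 and C9, and partner B is `[CH2:6]=[C:1](F)C(=O)OC`, which bears C1 and C6. Anyone can read a few things off these drawings. C7 carries the methyl group and is bonded to C8 and C9, while C8 is bonded to C3, so C3 and C9 are the two ends of the four-carbon chain. C1 carries the fluorine and the ester group, and C6 is its unsubstituted methylene neighbour. Two bonds form, C3-C1 and C9-C6, and a ring of six carbons closes. C8-C7 rises to a double bond, while C3-C8, C7-C9 and C1-C6 each drop to a single bond.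

From these structures the forecaster reasoned that the ester group would draw electron density out of the C1-C6 double bond and that the fluorine would add a further inductive pull. The forecaster judged that the bond to the unsubstituted C6 would advance furthest, since C1 would be encumbered by both the fluorine and the ester group. It concluded that C9-C6 would be clearly the shorter of the forming bonds at the transition state and that C3-C1 would trail it. The forecaster reasoned that the ester group and the methyl group would bring the barrier somewhat below that of an unsubstituted diene, and that the encumbrance at C1 would raise it a little. It reasoned that both forming bonds would still be long and the ring unclosed, so that the transition state would sit early on the path.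

The optimised saddle point has a single imaginary frequency of 474i cm-1, and the path runs in one stage. The reacting atoms form a ring of six atoms there, in an endo arrangement, with the ester carbonyl group s-cis to the C1-C6 double bond. On the motion at that point, C3-C1 makes up 33% of the stretching of the two forming bonds in the imaginary mode, and C9-C6 makes up 67% of the stretching of the two forming bonds in the imaginary mode. For the bond to C1, the computed saddle point shows a C3-C1 distance of 2.46 Å at the transition state; the forecast of 2.50 Å for C3-C1 proved 0.04 Å too long, which counts as a hit. At C6 the optimised structure has a C9-C6 distance of 2.07 Å. The forecast of 2.15 Å for C9-C6 proved 0.08 Å too long, which counts as a hit. Beside these stand a C3-C1 distance of 1.55 Å at the product end of the path and a C9-C6 distance of 1.54 Å.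

To measure bonding as well as distance, the bond orders are of Wiberg's kind, in the IAO basis and the charges are IAO charges, at B3LYP-D3(BJ)/def2-SVP. The saddle point then shows a bond order of 0.23 for C3-C1 at the transition state and a bond order of 0.46 for C9-C6. At the transition state, C9-C6 is further along than C3-C1. Within the chain of partner A the calculation shows a bond order of 1.32 for C8-C7 at the transition state, a bond order of 1.60 for C3-C8 and a bond order of 1.43 for C7-C9. Partner B contributes a bond order of 1.43 for C1-C6. How far has each forming bond come? C3-C1 stands at 24% of its change in bond order, and C9-C6 stands at 46% of its change in bond order. Over the pair, the two forming bonds have made 35% of their change in bond order on average, and the calculation reports a synchronicity of 0.68 at the transition state. The blind forecast that the transition state would be early holds: this is an early transition state.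

The energies come next. Unless something else is named, barriers are counted from the separated molecules and given in electronic energy, in the gas phase, at ωB97X-D/def2-TZVP//B3LYP-D3(BJ)/def2-SVP. For the whole step the calculation has a reaction energy of -48.6 kcal/mol in electronic energy between the separate, relaxed molecules of the two sides at ωB97X-D/def2-TZVP//B3LYP-D3(BJ)/def2-SVP in the gas phase. The energy at the saddle point divides into distortion and interaction: the 18.8 kcal/mol of electronic energy to distort partner A, the 10.3 kcal/mol of electronic energy to distort partner B and the electronic interaction energy of -18.0 kcal/mol between them add up to the barrier of 11.1 kcal/mol in electronic energy above the separated molecules at B3LYP-D3(BJ)/def2-SVP in the gas phase. The electronic distortion energy of partner B at B3LYP-D3(BJ)/def2-SVP in the gas phase, 10.3 kcal/mol, is smaller than that of partner A, 18.8 kcal/mol. In the calculation the climb comes out as a barrier of 19.6 kcal/mol in electronic energy above the separated molecules at ωB97X-D/def2-TZVP//B3LYP-D3(BJ)/def2-SVP in the gas phase. The blind forecast of 19.0 kcal/mol for the barrier in electronic energy above the separated molecules at ωB97X-D/def2-TZVP//B3LYP-D3(BJ)/def2-SVP in the gas phase proved 0.6 kcal/mol too low, which counts as a hit.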